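`Cc1ccc([N:4]=[N+:9]=[N-:1])cc1.C[C:5]#[C:6]Br`

Notes to self on this step. Bonds to make: N4-C6 and N1-C5. Bonds to break: none as drawn. N4-N9, N9-N1 and C6-C5 keep their atoms joined on both sides of the arrow, and what differs is how they are drawn. The whole step, labels on: `Cc1ccc([N:4]=[N+:9]=[N-:1])cc1.C[C:5]#[C:6]Br>>Cc1ccc(-[n:4]2[n:9][n:1][c:5](C)[c:6]2Br)cc1`.

As drawn, from left to right, this step is a 1,3-dipolar cycloaddition of an azide to an alkyne.

Left side, piece by piece. In `Cc1ccc([N:4]=[N+:9]=[N-:1])cc1` the three nitrogens run N4, N9, N1. N4 carries the benzene ring, which has a methyl group on the opposite ring carbon. N9 in the middle has the formal plus charge, and N1 at the free terminus has the formal minus charge. In `C[C:5]#[C:6]Br` C5 and C6 share the triple bond, C5 carries the methyl group and C6 carries the bromine.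

Right side: `Cc1ccc(-[n:4]2[n:9][n:1][c:5](C)[c:6]2Br)cc1` has a ring of five atoms, running N4, N9, N1, C5, C6 and back to N4. The ring closes from N1 to C5 on one side and from N4 to C6 on the other. That places the bromine-bearing C6 next to the aryl-bearing N4, and the methyl-bearing C5 next to N1. N9 and N1 carry no substituent in the ring, and the formal charges on them are gone from the drawing. Nothing leaves: every atom on the left turns up on the right, the bromine included.

Still open: how high the path climbs, where its transition state sits, and how far the bond orders have moved there. Conventions for what comes: unless something else is named, an energy here is an electronic energy at B3LYP-D3(BJ)/def2-SVP in the gas phase, and a barrier is counted from the complex of the two partners. Also, by bond order is meant the Wiberg bond order in the IAO basis.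

How high is the saddle point? The calculation gives a barrier of 21.8 kcal/mol in electronic energy above the complex of the two partners at B3LYP-D3(BJ)/def2-SVP in the gas phase. Beside it stands a barrier of 25.6 kcal/mol in electronic energy above the complex of the two partners at ωB97M-V/def2-TZVP//B3LYP-D3(BJ)/def2-SVP in the gas phase.

Where on the stretch does the transition state lie? The transition state comes at 28% of the stretch of the path in which the bonds change. Take N4-C6 and N1-C5 on the computed path: at 28% of the stretch of the path in which the bonds change the electronic energy at B3LYP-D3(BJ)/def2-SVP in the gas phase is 21.8 kcal/mol above the complex of the two partners, with N4-C6 at 2.25 Å (bond order 0.24), N1-C5 at 2.16 Å (0.29).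

How far have the two forming bonds come in bond order? The two forming bonds have made 21% of their change in bond order at the transition state, on average: by that measure (under 40% early, over 60% late) it is early; where it lies on the way, in per cent of the stretch, is another measure. Along the path the bonds change in one stage.

Then N4-C6 and N1-C5 once more: at 98% of the stretch of the path in which the bonds change the electronic energy at B3LYP-D3(BJ)/def2-SVP in the gas phase is 46.1 kcal/mol below the complex of the two partners, with N4-C6 at 1.47 Å (bond order 1.12), N1-C5 at 1.39 Å (1.25). In the calculation, at 98% of that stretch the path is not yet at its end: the energy there lies 18.6 kcal/mol above the minimum at the product end of the path. For the step as a whole, the computed figure is a -64.7 kcal/mol reaction energy in electronic energy between the minima at the two ends of the path at B3LYP-D3(BJ)/def2-SVP in the gas phase.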